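The forecaster thought first of a three-membered nitrogen ring that would open at its carbon-carbon bond. I write the step down for myself: `C#C[C@H:9]1[NH:4][C@H:3]1C#C>>C#C[CH2:9][NH:4][C-:3]=C=[CH+]`. I read the drawing before anything else. The reactant `C#C[C@@H:3]1[NH:4][C@@H:9]1C#C` has a ring of three atoms, C3, N4 and C9. Each ring carbon carries an ethynyl group and one hydrogen. H3 sits on C3. In the product `C#C[CH2:9][NH:4][C-:3]=C=[CH+]` there is no ring. C3-C9 breaks. C3-H3 breaks. C9-H3 forms. So C9 has two hydrogens in the product, and C3 has none. C3 keeps N4 and its two-carbon arm, and it is drawn with a negative formal charge, with a positive one on the terminal carbon of that arm. The three reacting atoms, C3, H3 and C9, make a ring of three at the transition state.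

Now the forecast, step by step. The forecaster pictured C3 in the product as a divalent carbon, a carbene flanked by the amino nitrogen and the ethynyl group. It reasoned that such a product should be costly to make from a closed-shell ring. It thought that opening the ring would pay back only part of that cost. The forecaster concluded that the barrier should therefore be large. It also thought that the ethynyl group on C3 and the nitrogen would keep the barrier from being larger still.

Then the geometry. The forecaster reasoned that H3 would have to reach across the breaking carbon-carbon bond. It argued that the ring should be well opened before the hydrogen could be handed over. From that it expected a late transition state, one that would look like the product. It expected C3-C9 to be stretched well beyond a single bond there. It expected C9-H3 to be still clearly longer than an ordinary bond between carbon and hydrogen.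

That is the forecast. I commit to it as told and turn to the calculation.

Bond orders (Wiberg, IAO basis) and IAO charges are ours, at B3LYP-D3(BJ)/def2-SVP on the geometries of the data set of Grambow, Pattanaik and Green, as is any energy named at that level. The saddle point and the energies at B97-D3/def2-mSVP are that set's own: electronic energies in the gas phase, each side as the set optimised it. The set checked that the motion of the imaginary mode fits the bonds that change, and it reports no path followed down from the saddle point.

I begin with the ring bond. The calculation gives C3-C9 at 1.52 Å in the reactant. At the saddle point it gives C3-C9 at 1.98 Å at the transition state, with a bond order of 0.34 for C3-C9. Next the hydrogen. The calculation gives C3-H3 at 1.09 Å in the reactant. On its two contacts at the saddle point: C3-H3 at the transition state, 1.44 Å, is longer than C9-H3, 1.28 Å. For reference, the calculation gives C9-H3 at 1.10 Å in the product.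

How far has each bond come? I take them one by one. On the new bond to hydrogen: C9-H3 has made 58% of its change in bond order at the transition state. On the old one: C3-H3 has made 61% of its change in bond order. On the ring bond: C3-C9 has made 64% of its change in bond order. On all three: the three forming and breaking bonds have made 61% of their change in bond order on average.

One bond remains, the one from C3 to nitrogen. The calculation gives a bond order of 1.08 for C3-N4.

I look at the charges too. The calculation gives C3 with a charge of -0.06 e and C9 with a charge of -0.10 e. For the hydrogen it gives H3 with a charge of 0.20 e.

Now the energies. The calculation gives a barrier above the reactant that comes to 69.8 kcal/mol. For the step as a whole it gives a 16.5 kcal/mol reaction energy. For the way back it gives a 53.3 kcal/mol reverse barrier above the product.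

I go through the verdicts, item by item. On the position of the saddle point: the blind forecast that the transition state would be late holds: the saddle point is late. On the ring bond: the blind forecast of 2.25 Å for C3-C9 at the transition state is 0.27 Å longer than the calculated value. On the new bond to hydrogen: the forecast of 1.45 Å for C9-H3 is 0.17 Å longer than the calculated value. On the height: the blind forecast of 72.0 kcal/mol for the barrier lies 2.2 kcal/mol over the calculated value.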